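Exam question: for the step `Fc1ccc([N:2]=[N+:4]=[N-:9])cc1.c1cc(C[C:7]#[CH:8])co1>>Fc1ccc(-[n:2]2[n:4][n:9][c:7](Cc3ccoc3)[cH:8]2)cc1`, what does "the barrier" stand for, given that one saddle point can be quoted as several numbers?

Two bonds have to form, N2-C8 and N9-C7, and the drawing shows none that breaks. The computed order of C8-C7 goes down along the path, and so does that of N4-N9. N2 carries the fluorophenyl ring, C7 carries the methylene group that leads to the furan ring, and C8 keeps its hydrogen. The drawn product has a five-membered ring with three nitrogen atoms and two carbon atoms. As drawn, from left to right, this step is a 1,3-dipolar cycloaddition of an azide to an alkyne.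

How high does the saddle point stand above the separated molecules? How far does that number move with the kind of energy, with the level of theory and with the medium? Unless something else is named, an energy here is an electronic energy at ωB97M-V/def2-TZVP on geometries from B3LYP-D3(BJ)/def2-SVP in the gas phase and a barrier is counted from the separated molecules. The answer begins with a barrier of 19.8 kcal/mol in electronic energy above the separated molecules at ωB97M-V/def2-TZVP//B3LYP-D3(BJ)/def2-SVP in the gas phase.

Zero-point energy comes in next, with a barrier of 20.3 kcal/mol in electronic energy with zero-point energy above the separated molecules at ωB97M-V/def2-TZVP//B3LYP-D3(BJ)/def2-SVP in the gas phase. At B3LYP-D3(BJ)/def2-SVP in the gas phase, electronic energy with zero-point energy in place of electronic energy moves the barrier, counted from the separated molecules, by 0.5 kcal/mol: the two values count as about the same. Enthalpy is the next kind, with a barrier of 20.1 kcal/mol in enthalpy above the separated molecules at ωB97M-V/def2-TZVP//B3LYP-D3(BJ)/def2-SVP in the gas phase. At B3LYP-D3(BJ)/def2-SVP in the gas phase, enthalpy in place of electronic energy moves the barrier, counted from the separated molecules, by 0.3 kcal/mol: the two values count as about the same.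

The free energy of activation is the difference in Gibbs free energy between the saddle point and the separated reactants in their standard state, the quantity that enters the rate expression of transition state theory. The first free-energy figure is a barrier of 31.9 kcal/mol in free energy (harmonic, 1 atm) above the separated molecules at ωB97M-V/def2-TZVP//B3LYP-D3(BJ)/def2-SVP in the gas phase. At B3LYP-D3(BJ)/def2-SVP in the gas phase, free energy (harmonic, 1 atm) in place of electronic energy raises the barrier, counted from the separated molecules, by 12.1 kcal/mol. A change in the treatment of the low modes brings a barrier of 33.7 kcal/mol in free energy (low modes after Grimme, 1 atm) above the separated molecules at ωB97M-V/def2-TZVP//B3LYP-D3(BJ)/def2-SVP in the gas phase. The standard state is the final variation, with a barrier of 30.0 kcal/mol in free energy (harmonic, 1 M) above the separated molecules at ωB97M-V/def2-TZVP//B3LYP-D3(BJ)/def2-SVP in the gas phase beside a barrier of 31.8 kcal/mol in free energy (low modes after Grimme, 1 M) above the separated molecules at ωB97M-V/def2-TZVP//B3LYP-D3(BJ)/def2-SVP in the gas phase.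

Now the same geometries go to other levels of theory. Keeping the structures of the saddle point and of the minima on both sides as B3LYP-D3(BJ)/def2-SVP gave them, the barrier in electronic energy above the separated molecules in the gas phase is 14.0 kcal/mol at B3LYP-D3(BJ)/def2-SVP, 17.8 kcal/mol at B3LYP/6-31G(d), 18.1 kcal/mol at M06-2X/6-31G(d), 18.3 kcal/mol at ωB97X-D/def2-SVP and 19.8 kcal/mol at ωB97M-V/def2-TZVP. Taken one at a time, from B3LYP-D3(BJ)/def2-SVP to B3LYP/6-31G(d)//B3LYP-D3(BJ)/def2-SVP the barrier, counted from the separated molecules, rises by 3.8 kcal/mol; both barriers are in electronic energy in the gas phase. In the same comparison, from B3LYP-D3(BJ)/def2-SVP to M06-2X/6-31G(d)//B3LYP-D3(BJ)/def2-SVP the barrier, counted from the separated molecules, rises by 4.1 kcal/mol; both barriers are in electronic energy in the gas phase. Likewise, from B3LYP-D3(BJ)/def2-SVP to ωB97X-D/def2-SVP//B3LYP-D3(BJ)/def2-SVP the barrier, counted from the separated molecules, rises by 4.3 kcal/mol; both barriers are in electronic energy in the gas phase.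

The medium comes next. At B3LYP-D3(BJ)/def2-SVP, in electronic energy, a conductor-like polarizable continuum model of acetonitrile in place of the gas phase raises the barrier, counted from the separated molecules, by 1.9 kcal/mol. At B3LYP-D3(BJ)/def2-SVP, in electronic energy, the SMD (solvation model based on density) continuum model of acetonitrile in place of the gas phase moves the barrier, counted from the separated molecules, by 0.8 kcal/mol: the two values count as about the same. A second solvent gives two further shifts. At B3LYP-D3(BJ)/def2-SVP, in electronic energy, a conductor-like polarizable continuum model of toluene in place of the gas phase raises the barrier, counted from the separated molecules, by 1.1 kcal/mol. At B3LYP-D3(BJ)/def2-SVP, in electronic energy, the SMD (solvation model based on density) continuum model of toluene in place of the gas phase moves the barrier, counted from the separated molecules, by 0.2 kcal/mol: the two values count as about the same.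

Where does the step lead? The step shows a reaction energy that comes to -65.7 kcal/mol in electronic energy between the minima at the two ends of the path at B3LYP-D3(BJ)/def2-SVP in the gas phase. The path has a reaction energy that comes to -68.2 kcal/mol in electronic energy between the minima at the two ends of the path at ωB97M-V/def2-TZVP//B3LYP-D3(BJ)/def2-SVP in the gas phase.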